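`C[C:4](C)=[S+:9][O-:6].FC(F)(F)[C:3]#[C:5]C(F)(F)F`

To break outright: nothing. To make: C4-C3 and O6-C5, in the step drawn as `C[C:4](C)=[S+:9][O-:6].FC(F)(F)[C:3]#[C:5]C(F)(F)F>>C[C:4]1(C)[S:9][O:6][C:5](C(F)(F)F)=[C:3]1C(F)(F)F`. As drawn, from left to right, this step is a 1,3-dipolar cycloaddition of a sulfine (a thiocarbonyl oxide) to an alkyne.

Left side, the sulfine `C[C:4](C)=[S+:9][O-:6]`: C4 carries two methyl groups and a double bond to S9, S9 carries the formal plus charge and a single bond to O6, and O6 carries the formal minus charge. Its partner `FC(F)(F)[C:3]#[C:5]C(F)(F)F` is an alkyne with C3 and C5 joined by the triple bond and one trifluoromethyl group on each of those two carbons. None of the reacting carbons bears a hydrogen. The two alkyne ends are alike as drawn, so pairing C3 with C4 and C5 with O6 gives the same ring as the swapped pairing.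

Right side, one molecule, `C[C:4]1(C)[S:9][O:6][C:5](C(F)(F)F)=[C:3]1C(F)(F)F`: a five-membered ring with no formal charges, running C4, S9, O6, C5, C3 and back to C4. C4-C3 is the new bond from the carbon end of the sulfine to one alkyne carbon, and O6-C5 is the new bond from its oxygen end to the other. C4-S9 drops to a single bond, which leaves C4 with four single bonds, to the two methyl groups, S9 and C3. The triple bond between C3 and C5 on the left is a double bond on the right, inside the ring. S9 has two neighbours in the product, C4 and O6.

Both levels are run on one set of geometries, from B3LYP-D3(BJ)/def2-SVP; reaction energies are differences between the separate, relaxed molecules of the two sides; all energies are electronic energies in the gas phase. From B3LYP-D3(BJ)/def2-SVP to B3LYP-D3(BJ)/def2-TZVP this step's reaction energy goes from -65.9 kcal/mol to -45.0 kcal/mol; that is a shift of +20.9 kcal/mol. Within the class, over 679 counted steps, the shift has a median of +19.0 kcal/mol, eight of ten from +17.7 kcal/mol to +20.7 kcal/mol; this step, one of those counted, lies over that span. For a further step in this class, the estimate of the reaction energy at B3LYP-D3(BJ)/def2-TZVP is the value at B3LYP-D3(BJ)/def2-SVP plus 19.0 kcal/mol; the margin is 1.7 kcal/mol, that span's farthest reach from its median; that margin is on the change of level alone. Worked on this step, -65.9 kcal/mol plus 19.0 kcal/mol makes -46.9 kcal/mol; the value computed at B3LYP-D3(BJ)/def2-TZVP is -45.0 kcal/mol, 1.9 kcal/mol away, outside the margin.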